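Question: in `C[CH:6](C)[NH:1][CH2:7][NH:5]O>>C[CH:6](C)[NH:5]O.[NH:1]=[CH2:7]`, what must happen at C6-N5, C6-N1, C7-N5 and C7-N1, what does each reacting atom carry, and how high is the barrier of this step? The steps classed with this one are steps that start from one molecule, taken from a public data set and computed anew; they share one pattern of bonds with it: a carbon-nitrogen bond forms, two carbon-nitrogen bonds break and a carbon-nitrogen single bond becomes a double bond. Of a structure only the changing bonds, and which of them have an atom in common, decide on membership; 10 non-hydrogen atoms is the largest member's size. C6-N5 is the new bond, C6-N1 breaks, C7-N5 breaks, and C7-N1 rises to a double bond. The reactant is one open chain of an isopropyl group, an amine nitrogen, a methylene carbon and a second nitrogen that carries a hydroxyl group. C6 is the carbon of the isopropyl group that bears both methyl groups; it also bears one hydrogen and is bonded to N1. N1 bears one hydrogen and stands between C6 and C7. C7 bears two hydrogens and links N1 to N5. N5 bears one hydrogen and the hydroxyl oxygen. At the saddle point, C6, N1, C7 and N5 form a ring of four atoms. One molecule gives two. In the first product, a hydroxylamine, C6 is bonded to N5 and the isopropyl group stands on that nitrogen. The second product is methanimine, in which N1 bears one hydrogen and is doubly bonded to C7. Electronic energies in the gas phase, barriers from the minimum at the reactant end of the path; both levels on geometries from B3LYP-D3(BJ)/def2-SVP. The barrier of this step: 82.4 kcal/mol at B3LYP-D3(BJ)/def2-SVP; 87.2 kcal/mol at ωB97M-V/def2-TZVP; the move, +4.8 kcal/mol. The class's own record, 162 steps computed alike: a median move of +0.1 kcal/mol, eight of ten from -2.4 kcal/mol to +4.5 kcal/mol: this step lies over the upper end of that span. A small median move, +0.1 kcal/mol: the allowance is what to mind; for a next step of this class computed alike, add the class's median to its barrier at B3LYP-D3(BJ)/def2-SVP and allow 4.4 kcal/mol either way for the barrier at ωB97M-V/def2-TZVP: in the class itself that held for eight of ten or more of the steps. On this step itself the barrier at B3LYP-D3(BJ)/def2-SVP lies 4.8 kcal/mol from the one at ωB97M-V/def2-TZVP; the median added brings it to 82.5 kcal/mol, 4.7 kcal/mol away: outside the allowance. The 162 steps counted include this step.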